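The forecaster pictured the step, on first seeing the structures, as a shift of one carbon from carbon to oxygen inside a small ring. Let us put the reactant `C/C=[C:2](/N)[CH2:7][C:6](N)=[O:8]` on the board next to the product `[CH2:7]=[C:6](N)[O:8]/[C:2](N)=C\C`. C2 carries an amino group and the propenyl double bond. In the reactant it is joined to the methylene carbon C7, and C7 is joined to the amide carbon C6, which bears O8. In the product C2 sits on O8. So C2-C7 breaks and C2-O8 forms. As drawn, C6-O8 drops to a single bond and C6-C7 rises to a double bond. The reacting atoms C2, C7, C6 and O8 make a ring of four at the transition state.

The forecaster reasoned that the migrating carbon would have to bond to two atoms at once with poor overlap, so the barrier should be high. It thought that the amino group on C2 would support positive character at the migrating centre. It also thought that the amide nitrogen would make O8 the readier partner. The forecaster concluded that these helpers should bring the cost below that of a plain alkyl shift. For the geometry, the forecaster expected C2 to bridge its two termini, with breaking and making closely balanced. The forecaster assumed that the two ends of the path would lie close in energy, so the transition state should sit in the middle of the path.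

Now we turn to the computed saddle point, and we start with the new bond. The optimised structure has C2-O8 measuring 1.95 Å at the transition state. The forecast of 1.95 Å for C2-O8 came out exactly right, which counts as a hit. Next we look at the old bond, which starts with C2-C7 measuring 1.51 Å at the reactant end of the path. At the saddle point we find C2-C7 measuring 2.19 Å at the transition state. On this second distance, the forecast of 2.05 Å for C2-C7 came out 0.14 Å too short, which counts as a hit.

How far along are the two bonds? A word on definitions: the bond orders are of Wiberg's kind, in the IAO basis and the charges are IAO charges, at B3LYP-D3(BJ)/def2-SVP. By that count C2-C7 has made 63% of its change in bond order at the transition state, and C2-O8 has made 36% of its change in bond order. So breaking runs ahead of making, and the two are less closely balanced than the forecaster expected. We can also note that on average the two forming and breaking bonds stand at 50% of their change in bond order. As to where the saddle point lies on the path, the blind forecast that the transition state would be central holds: the transition state is central.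

That leaves the height. For the energies, the level is ωB97M-V/def2-TZVP//B3LYP-D3(BJ)/def2-SVP in the gas phase and the energies are given in electronic energy, unless something else is named; a barrier is counted from the minimum at the reactant end of the path. The calculation gives a barrier in electronic energy above the minimum at the reactant end of the path at ωB97M-V/def2-TZVP//B3LYP-D3(BJ)/def2-SVP in the gas phase that comes to 85.0 kcal/mol. The blind forecast of 48.0 kcal/mol for the barrier in electronic energy above the minimum at the reactant end of the path at ωB97M-V/def2-TZVP//B3LYP-D3(BJ)/def2-SVP in the gas phase came out 37.0 kcal/mol too low.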